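The first thought on seeing the two structures would go to the boron atom. The reaction as drawn is `C[C:1]#[C:6]C.c1ccc2c(c1)O[B:4]([Br:5])O2>>C/[C:1](=[C:6](\C)[Br:5])[B:4]1Oc2ccccc2O1`. As drawn, from left to right, this step is a haloboration of an alkyne, boron and the halogen adding to one side over four centres. Partner A is `C[C:1]#[C:6]C`, which bears C1 and C6, and partner B is `[Br:5][B:4]1Oc2ccccc2O1`, which bears B4 and Br5.

What the drawing offers can be read off directly. Partner A carries a methyl group on each of C1 and C6, and these two carbons share the triple bond. Partner B has B4 bound to Br5 and to two oxygen atoms, and these oxygen atoms stand on adjacent carbons of a benzene ring. As drawn, C1-B4 forms, C6-Br5 forms and B4-Br5 breaks, while the triple bond between C1 and C6 becomes a double bond. In the drawn product the two methyl groups stand cis to each other on that double bond, and B4 and Br5 stand cis as well.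

The forecaster pictured a single four-centre transition state with B4 attaching to C1 and Br5 migrating to C6. The forecaster reasoned that the empty p orbital on B4 would engage the pi system of the triple bond. It reasoned that the two oxygen atoms would donate lone-pair density into boron and blunt its electrophilicity, and that this would raise the barrier. Bromide, as a polarizable migrating group, should still keep the four-centre geometry fairly accessible. Joining two molecules into one should add an entropic penalty on top of the electronic barrier. From these considerations the forecaster inferred a figure for the free energy of activation.

The geometry was argued from the ends of the two bonds. The forecaster judged that a boron-bromine bond at rest would be the yardstick for B4-Br5. It expected that bond to be considerably stretched at the transition state, with bromide on its way over to carbon. The forecaster assumed that the product's carbon-boron bond would be the yardstick for C1-B4. At the transition state boron should have engaged the alkyne substantially. The forecaster concluded from these bond changes that the transition state would be central.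

The calculation now takes over, and its terms come first. The level is B3LYP-D3(BJ)/def2-SVP in the gas phase and the energies are given in free energy (low modes after Grimme, 1 atm), unless something else is named; a barrier is counted from the separated molecules. The path runs in one stage.

The frontier orbitals are the natural place to begin for two closed-shell molecules meeting. Among the separate partners, the pair to ask about is the HOMO of partner A at -6.8 eV and the LUMO of partner B at -0.8 eV. The gap from the HOMO of partner A to the LUMO of partner B, 6.0 eV, is smaller than the gap from the HOMO of partner B to the LUMO of partner A, 8.3 eV.

The next question is what the two partners pay to take up their transition-state shapes. The electronic distortion energy of partner A at B3LYP-D3(BJ)/def2-SVP in the gas phase, 21.6 kcal/mol, is smaller than that of partner B, 33.5 kcal/mol. The energy balance of the saddle point can then be written out: the 21.6 kcal/mol of electronic energy to distort partner A, the 33.5 kcal/mol of electronic energy to distort partner B and the electronic interaction energy of -37.0 kcal/mol between them add up to the barrier of 18.1 kcal/mol in electronic energy above the separated molecules at B3LYP-D3(BJ)/def2-SVP in the gas phase.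

For the full climb the calculation reports a barrier in free energy (low modes after Grimme, 1 atm) above the separated molecules at B3LYP-D3(BJ)/def2-SVP in the gas phase that comes to 30.7 kcal/mol. The blind forecast of 27.0 kcal/mol for the barrier in free energy (low modes after Grimme, 1 atm) above the separated molecules at B3LYP-D3(BJ)/def2-SVP in the gas phase came out 3.7 kcal/mol too low. The step as a whole comes with a reaction energy in free energy (low modes after Grimme, 1 atm) between the separate, relaxed molecules of the two sides at B3LYP-D3(BJ)/def2-SVP in the gas phase that comes to -5.4 kcal/mol.

The structure of the saddle point is the remaining matter, and one definition is needed for it. The bond orders are of Wiberg's kind, in the IAO basis and the charges are IAO charges.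

The new carbon-boron bond is the place to start. The path closes with a C1-B4 distance of 1.56 Å at the product end of the path, and the saddle point has a C1-B4 distance of 1.68 Å at the transition state. The forecast of 1.85 Å for C1-B4 came out 0.17 Å too long. On the breaking side the path opens with a B4-Br5 distance of 1.90 Å at the reactant end of the path and reaches a B4-Br5 distance of 2.15 Å at the transition state. The forecast of 2.35 Å for B4-Br5 came out 0.20 Å too long. The remaining bond shows a C6-Br5 distance of 2.64 Å and then a C6-Br5 distance of 1.94 Å at the product end of the path.

Lengths alone leave the state of each bond open, and the electron count at the saddle point adds to them. The optimised structure carries a bond order of 0.68 for C1-B4 at the transition state, a bond order of 0.73 for B4-Br5 and a bond order of 0.26 for C6-Br5. Between the two alkyne carbons there is a bond order of 2.09 for C1-C6.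

Charge moves over the same stretch of the path. The start of the path has C6 with a charge of -0.06 e at the reactant end of the path and Br5 with a charge of -0.02 e. The saddle point has C6 with a charge of 0.19 e at the transition state and Br5 with a charge of -0.20 e. Between the two molecules, partner A has given up 0.35 e of charge at the transition state, and partner B has taken up 0.35 e of charge at the transition state.

How far has each bond come? C1-B4 stands at 71% of its change in bond order at the transition state, B4-Br5 stands at 40% of its change in bond order, and C6-Br5 stands at 27% of its change in bond order. At the transition state, C1-B4 is further along than C6-Br5, and at the transition state, B4-Br5 is less advanced than C1-B4. For the three bonds as a set, the calculation assigns a synchronicity of 0.73 at the transition state. The three forming and breaking bonds have made 46% of their change in bond order on average at the transition state. The blind forecast that the transition state would be central holds: the transition state is central.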